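Notes on this one. What sits where: on the ylide `[CH2-:5]/[N+:1](C)=[CH:8]/C#N`, C8 carries a cyano group and a hydrogen, N1 carries a methyl group, and C5 is a methylene end. On the alkene `[CH2:4]=[C:9](C)C#N`, C9 carries a cyano group and a methyl group, and C4 is a methylene end. The full labelled step: `C/[N+:1]([CH2-:5])=[CH:8]\C#N.C[C:9](C#N)=[CH2:4]>>C[N:1]1[CH2:5][CH2:4][C@@:9](C)(C#N)[C@@H:8]1C#N`. The step drawn here, read from left to right, is a 1,3-dipolar cycloaddition of an azomethine ylide to an alkene.

As drawn, the ylide has a formal plus charge on N1 and a formal minus charge on C5, and N1 is double-bonded to C8. The double bond of the alkene runs between C9 and C4. On the product side, C8-C9 is a new bond, joining the two cyano-bearing carbons, and C5-C4 is a new bond, joining the two methylene ends. C9-C4 drops to a single bond. The double bond from nitrogen to its cyano-bearing carbon is a single bond in the product, and the formal charges are gone. The product holds every atom of both partners. It is `C[N:1]1[CH2:5][CH2:4][C@@:9](C)(C#N)[C@@H:8]1C#N`, a saturated five-membered ring with one nitrogen atom. C8 and C9 are neighbouring stereocentres as drawn.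

Each reaction energy is taken between the separate, relaxed molecules of the two sides; electronic energies in the gas phase are used throughout; both levels are run on one set of geometries, from B3LYP-D3(BJ)/def2-SVP. For this step the calculation gives a reaction energy of -44.2 kcal/mol at B3LYP/def2-SVP and of -52.5 kcal/mol at B3LYP-D3(BJ)/def2-SVP; the shift is -8.3 kcal/mol. Within the class, over 449 counted steps, shifts run from -9.3 kcal/mol to -6.5 kcal/mol in eight cases of ten, with a median of -8.0 kcal/mol; this step, one of those counted, lies inside that span. Given a further step of the class, the estimate of the reaction energy at B3LYP-D3(BJ)/def2-SVP is the value at B3LYP/def2-SVP less 8.0 kcal/mol, with a margin of 1.5 kcal/mol (how far the span above reaches from its median); what the margin covers is the shift's spread among the counted steps, not the error of either level. Worked on this step, -44.2 kcal/mol less 8.0 kcal/mol makes -52.2 kcal/mol; at B3LYP-D3(BJ)/def2-SVP the calculation gives -52.5 kcal/mol, a gap of 0.3 kcal/mol, inside the margin. For steps of this kind the more reliable ωB97M-V/def2-TZVP puts the reaction energy about 7 kcal/mol lower than B3LYP-D3(BJ)/def2-SVP does, which would make it about -60 kcal/mol for this step.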